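How high is the barrier when an aryl group passes from boron to palladium in this complex? We start at the board with the step itself: `[Pd+:5](<-[P:3](C)(C(C)(C)C)C(C)(C)C)([c:4]1cnc2[nH]c(-c3cc(OC)ccc3)nc2c1NCC1CCN(C)CC1)<-[OH:2][B-:1](O)(O)[c:6]1ccc(F)cc1>>[Pd:5]([c:4]1cnc2[nH]c(nc2c1NCC1CCN(C)CC1)-c1cccc(OC)c1)(<-[P:3](C(C)(C)C)(C)C(C)(C)C)([c:6]1ccc(F)cc1)<-[OH:2][B:1](O)O`. What happens here is a transmetalation from a bound boronate. We read the palladium side first. Pd5 carries di-tert-butylmethylphosphine through P3. We also find the heteroaryl carbon C4 on Pd5, and C4 belongs to a pyridine ring fused to an imidazole ring. That fused system bears a meta-methoxyphenyl group on its imidazole ring and, on its pyridine ring, an amino side chain ending in a piperidine ring with a methyl group on the ring nitrogen. The remaining donor on Pd5 is the hydroxyl oxygen O2, and O2 leads us across to boron. On B1 we count O2, a pair of further hydroxyl groups and C6, the ipso carbon of a para-fluorophenyl ring. C6 already touches Pd5 at the start, though the drawing shows no bond between the two. Pd5-C6 forms and C6-B1 breaks. A neural network potential named OrbMol v2 yielded geometries and energies.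

A forecaster looked at this drawing alone. The forecaster took palladium for a cationic square-planar centre and boron for a borate tied to it through the bridging oxygen, with the ring of palladium, oxygen, boron and carbon already preorganized. Little reorganization seemed necessary, as the ipso carbon only had to slide from a loose pi-type contact into a true sigma bond while its bond to boron stretched. The borate carbon looked electron rich and the fluorine only mildly deactivating, while palladium looked electrophilic, though tempered by the donating phosphine and the heteroaryl ligand. With no ligand to lose and the site already open, the forecaster judged the barrier low, mainly the cost of distorting the strained ring. The saddle point seemed likely to fall early to central, with boron planarizing afterwards into a neutral boric acid held weakly through its oxygen. The forecaster also thought the step clearly downhill, as the internal charge separation collapsed and a strong palladium-aryl bond took over, while the weak oxygen donor and the lost dative contact limited the gain.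

Only this step of the coupling was computed, starting from the bound boronate. Now we write the results beside that forecast. Gas-phase electronic energy is meant, counted from the starting form, except where stated. The path crosses an 11.2 kcal/mol barrier in electronic energy. The path started from a single initial conformer. The guess of 9.0 kcal/mol for the barrier in electronic energy was 2.2 kcal/mol too low. We also write down a barrier of 10.3 kcal/mol in free energy at 298 K, low modes treated after Grimme. The end lies 7.8 kcal/mol below the start in electronic energy, and the free energy of the step at 298 K comes to -8.7 kcal/mol. We note 19.0 kcal/mol in electronic energy for the reverse step as well. On the end minus the start in electronic energy the forecaster offered -18.0 kcal/mol, which is 10.2 kcal/mol too low.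

Now we turn from energies to the atoms, taking the pair of reacting bonds first. At the start Pd5-C6 is 2.40 Å, at the transition state 2.15 Å, at the end 2.05 Å. The guess of 2.25 Å for the forming bond at the transition state proved 0.10 Å too long. C6-B1 is 1.65 Å at the start and 2.00 Å at the transition state. On the breaking bond at the saddle point the forecaster said 1.90 Å, which is 0.10 Å too short. Next we follow the oxygen bridge and the boron centre. At the transition state B1-O2 stands at 1.48 Å; it is 1.55 Å at the start and 1.40 Å at the end, and at the saddle point the sum of the three oxygen-boron-oxygen angles at B1 comes to 343°; it is 329° at the start and 360° at the end. At the start Pd5-O2 is 2.13 Å, at the saddle point 2.17 Å. Last comes the frame around the metal. Pd5-C4 moves from 1.99 Å at the start to 2.00 Å at the transition state and to 1.99 Å at the end. The angle C4-Pd5-O2 is 169° at the start, 166° in the transition structure and 173° at the end. Around Pd5, C6 faces P3 and O2 faces C4 in the transition structure. The potential imitates ωB97M-V/def2-TZVPD.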